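Notes to self on this step, reading up from the structures. The left partner is `[CH2:3]=[N+:6]1CCC(=O)[N-:2]1`. Its ring has five members: two nitrogens, two methylene carbons and a carbonyl carbon. N2 sits right next to the carbonyl group and carries the formal minus charge. N6 is bonded to N2, carries the formal plus charge and holds C3, an exocyclic methylene end, by a double bond. The right partner is `[CH:1]#[C:9]CC(=O)OCC`. Its triple bond stands at the end of the chain: C1 bears one hydrogen, and C9 bears a methylene group that links it to the ethyl ester group.

With labels on the reacting atoms, the step is `O=C1CC[N+:6](=[CH2:3])[N-:2]1.CCOC(=O)C[C:9]#[CH:1]>>CCOC(=O)C[C:9]1=[CH:1][CH2:3][N:6]2CCC(=O)[N:2]21`.

As drawn, from left to right, this step is a 1,3-dipolar cycloaddition of an azomethine imine to an alkyne.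

Read off the drawing, C3-C1 forms and N2-C9 forms. C3-N6 drops to a single bond, and C1-C9 is drawn triple on the left and double on the right. Both formal charges are gone on the right side. The product has two five-membered rings sharing the nitrogen-nitrogen bond, and the side chain with the ester group stays on C9 as drawn.

For these notes, energies are given in electronic energy at B3LYP-D3(BJ)/def2-SVP in the gas phase and a barrier is counted from the complex of the two partners, unless something else is named. Also, by bond order is meant the Wiberg bond order in the IAO basis, by charge the IAO charge. What is open: where the energy peaks on the path, how high that peak stands, and how the two new bonds share out the change.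

The atoms to watch are C3 and C1 on one side, N2 and C9 on the other. The point at 2% of the stretch of the path in which the bonds change has an electronic energy at B3LYP-D3(BJ)/def2-SVP in the gas phase of 5.9 kcal/mol above the complex of the two partners, with 2.57 Å for C3-C1 (bond order 0.08), 2.66 Å for N2-C9 (0.05).

Where on the stretch does the transition state lie? The transition state is reached at 32% of the stretch of the path in which the bonds change.

How high does it stand? The climb comes out as a 12.9 kcal/mol barrier at B3LYP-D3(BJ)/def2-SVP in the gas phase, in electronic energy, above the complex of the two partners. Beside it stands a 15.9 kcal/mol barrier at ωB97M-V/def2-TZVP//B3LYP-D3(BJ)/def2-SVP in the gas phase, in electronic energy, above the complex of the two partners.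

How much of the bond change is done at that saddle point? The two forming bonds have made 28% of their change in bond order at the transition state, on average: by that measure (under 40% early, over 60% late) it is early; where it lies on the way, in per cent of the stretch, is another measure.

Which of C3-C1 and N2-C9 has come further by then? At the transition state, C3-C1 is further along than N2-C9.

And along the whole stretch, do the two bonds change together or one after the other? Along the path N2-C9 lags behind C3-C1.

At which spots of the stretch does each bond reach the middle of its change? C3-C1 is half changed at 39% of the stretch of the path in which the bonds change, and N2-C9 is half changed at 62% of that stretch. The path has a single stage.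

The atoms to check again are C3 and C1, then N2 and C9. The point at 97% of the stretch of the path in which the bonds change has an electronic energy at B3LYP-D3(BJ)/def2-SVP in the gas phase of 37.5 kcal/mol below the complex of the two partners, with 1.53 Å for C3-C1 (bond order 1.00), 1.54 Å for N2-C9 (0.95).

From the point at 97% of that stretch the energy has 11.9 kcal/mol yet to fall to the minimum at the product end of the path. For the step as a whole, the calculation gives a -49.4 kcal/mol reaction energy at B3LYP-D3(BJ)/def2-SVP in the gas phase, in electronic energy, between the minima at the two ends of the path.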